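A: The forecaster could see the structures and the bonds that change. It could see no number of the calculation. Here is the step: `c1c(O)ccc(c1)/[C:9](=[CH:3]\CC1(O)C(=CC(=O)C=C1OC)OC)[O:5][CH2:1][CH:8]=[CH2:6]>>C1(OC)C(O)(C[C@H:3]([C:9](=[O:5])c2ccc(O)cc2)[CH2:6][CH:8]=[CH2:1])C(OC)=CC(=O)C=1`

B: What is it?

A: The drawing shows the Claisen rearrangement of an allyl enol ether.

B: Read me the atoms.

A: In the reactant O5 is bonded to C1 of the allyl group and to C9. C9 carries a hydroxyphenyl group and a double bond to C3. C3 bears the methylene link to the hydroxy dienone ring. Across the step C6-C3 forms and C1-O5 breaks. C9-C3 turns into a single bond and O5-C9 becomes a double bond. C6-C8 becomes single and C8-C1 becomes a double bond.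

B: What did the forecaster make of the barrier?

A: The forecaster reasoned that the hydroxyphenyl group on C9 would stabilize the partial positive charge and the dissociative character at the saddle point. It thought that conjugation with the emerging carbonyl group would help too. It expected these effects to lower the barrier relative to the unsubstituted parent.

B: And the alkyl substituent on C3?

A: The forecaster judged that it would add a small further electronic benefit. That benefit should be partly offset by some loss of conjugation between the aryl ring and the enol ether.

B: What about the two bonds that form and break?

A: The forecaster reasoned that the donor aryl group would favour a more dissociative structure. C1-O5 should therefore stretch further than in the parent. The forecaster expected C6-C3 to remain long. It reasoned that little bonding would have developed there and that the substituted C3 would resist close approach.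

B: Now the calculation. What is the setting?

A: The measure is gas-phase electronic energy, from the path's first minimum. The energies and structures were produced by a neural network potential, OrbMol v2.

B: How large is the barrier?

A: The step has a 31.6 kcal/mol barrier. The blind guess of 26.0 kcal/mol for the barrier lies 5.6 kcal/mol under the calculated value. One starting conformer lies behind the barrier.

B: And the energy of the reaction?

A: For the step overall the computation gives a -18.4 kcal/mol reaction energy, between the minima at either end.

B: What about C9-C3 and O5-C9 in the transition structure?

A: The bond orders are Wiberg values, computed with GFN2-xTB. The saddle point shows a bond order of 1.40 for C9-C3 at the transition state and a bond order of 1.34 for O5-C9.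

B: And the allyl side?

A: There come a bond order of 1.36 for C8-C1 and a bond order of 1.54 for C6-C8.

B: Now C1-O5, the bond that breaks.

A: Its computed value is a bond order of 0.48 for C1-O5. The geometries have C1-O5 of length 1.42 Å at the start of the path and C1-O5 measuring 1.87 Å at the saddle. The guess of 2.02 Å for C1-O5 is 0.15 Å longer than the calculated value.

B: And C6-C3, the new bond?

A: Its computed value is a bond order of 0.35 for C6-C3. The optimised structures have C6-C3 measuring 1.54 Å in the path's last minimum and C6-C3 measuring 2.20 Å in the transition structure. The guess of 2.35 Å for C6-C3 is 0.15 Å longer than the calculated value. The potential was fitted to ωB97M-V/def2-TZVPD. To match DFT on steps of this kind, the energy of the saddle point was lowered by three tenths of a kcal/mol.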